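The groups at the reacting atoms can be read off the reaction as drawn: `CN(C)C(=O)[CH:1]=[N+:9]=[N-:5].CC(=O)[C:2]#[CH:3]>>CC(=O)[C:2]1=[CH:3][N:5]=[N:9][C@@H:1]1C(=O)N(C)C`. The step drawn here, read from left to right, is a 1,3-dipolar cycloaddition of a diazo compound to an alkyne.

What sits on the diazo carbon? C1 bears one hydrogen and a dimethylamide group, whose carbonyl carbon is bonded directly to C1; the amide nitrogen carries two methyl groups. From C1 the chain runs through N9 to N5, with C1-N9 and N9-N5 both drawn as double bonds. N9 carries the formal positive charge and N5 the formal negative charge.

What sits on the alkyne? C2 and C3 are joined by a triple bond. C2 bears an acetyl group, its ketone carbon bonded directly to C2, and C3 bears one hydrogen.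

Which new bonds are drawn? Two bonds form, both between the two molecules. C1-C2 joins the diazo carbon to the alkyne carbon with the acetyl group. N5-C3 joins the terminal nitrogen to the alkyne carbon with the hydrogen.

What becomes of the bonds already present? C1-N9 drops to a single bond, and C2-C3 drops to a double bond. N9-N5 is drawn double on both sides of the arrow. No bond inside the dimethylamide group or the acetyl group changes.

What is new in the product? It is a neutral five-membered ring of C1, C2, C3, N5 and N9, with the formal charges gone. C1 now bears four different neighbours, its hydrogen, the dimethylamide group, N9 and C2, and is drawn with a defined configuration.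

Both barriers are electronic energies in the gas phase, counted from the separated molecules, on geometries from B3LYP-D3(BJ)/def2-SVP. This step's barrier is 15.0 kcal/mol at M06-2X/def2-TZVP and 13.4 kcal/mol at ωB97M-V/def2-TZVP: it moves by -1.6 kcal/mol. The 226 steps of its class computed alike show -1.9 kcal/mol in the median for that change, eight of ten between -2.4 kcal/mol and -1.4 kcal/mol: this step lies inside that span. In eight of ten or more of these steps the class's median, added to the barrier at M06-2X/def2-TZVP, gave the barrier at ωB97M-V/def2-TZVP to within 0.5 kcal/mol: on a next step of the class computed alike allow for that much. This step's own sum, 13.1 kcal/mol, misses its barrier at ωB97M-V/def2-TZVP by 0.3 kcal/mol: within the allowance; taken as it is, the barrier at M06-2X/def2-TZVP misses that at ωB97M-V/def2-TZVP by 1.6 kcal/mol; this step is one of the 226 steps counted.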